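The question is what happens in the step `C[O:1][C@@:6](C)(O)/[N:5]=[C:2](/C)O>>C[O:1][C@:2](C)(O)/[N:5]=[C:6](/C)O` and how high its barrier is. The bond C2-O1 has to be made and the bond C6-O1 has to be broken. Its class: steps of two public data sets, computed anew, in which bonds between the same elements form, break and change their order in the same pattern. The reactant is an open chain with no ring, and its two central carbons, C6 and C2, are linked through the nitrogen N5. C6 is a saturated carbon and a stereocentre: it bears the methoxy oxygen O1, a methyl group, a hydroxyl group and N5. O1 carries a methyl group on its other side, and this group stays on O1 throughout. N5 carries no hydrogen; it is joined to C6 by a single bond and to C2 by a double bond. Beside that double bond, C2 bears a methyl group and a hydroxyl group. Along the chain, C6 and N5 stand between O1 and C2, and the methoxy group passes across this stretch from one carbon to the other. The methyl and hydroxyl groups on C2 and C6 stay where they are: no bond to hydrogen changes, and no hydrogen passes from one atom to another. In the same step, C2-N5 drops to a single bond and C6-N5 rises to a double bond. At the saddle point the reacting atoms O1, C2, N5 and C6 form a ring of four atoms. In the product, C2 is the saturated stereocentre and holds the methoxy group, while C6 is the doubly bonded carbon. Drawn without labels, the two structures are `CO[C@@](C)(O)/N=C(/C)O` and `CO[C@](C)(O)/N=C(/C)O`: they have the same connectivity and the opposite sense at the stereocentre. On geometries from B3LYP-D3(BJ)/def2-SVP throughout: electronic energies in the gas phase, with barriers from the minimum at the reactant end of the path. This step's barrier is 44.3 kcal/mol at B3LYP/def2-SVP and 43.4 kcal/mol at B3LYP-D3(BJ)/def2-SVP: it moves by -0.9 kcal/mol. In its class, 72 steps computed alike, the same change comes to -0.7 kcal/mol in the median and to between -1.3 kcal/mol and -0.2 kcal/mol in eight of ten: this step lies inside that span. For a next step of this class computed alike: add the class's median to the barrier at B3LYP/def2-SVP and allow for 0.6 kcal/mol: in eight of ten or more of these steps the sum lay that near the barrier at B3LYP-D3(BJ)/def2-SVP. On this step itself 44.3 kcal/mol with the median added gives 43.6 kcal/mol, 0.2 kcal/mol from the 43.4 kcal/mol at B3LYP-D3(BJ)/def2-SVP: within that allowance; taken as it is, the barrier at B3LYP/def2-SVP misses that at B3LYP-D3(BJ)/def2-SVP by 0.9 kcal/mol; this step is one of the 72 steps counted.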